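`C[C@@H:1]1[CH:8]=[C:5](Oc2ccccc2)[CH2:6][C:9](=O)[O:7]1`

C6-C9 and C1-O7 are the two bonds that have to be broken, and the reaction as drawn is `C[C@@H:1]1[CH:8]=[C:5](Oc2ccccc2)[CH2:6][C:9](=O)[O:7]1>>C/[CH:1]=[CH:8]\[C:5](Oc1ccccc1)=[CH2:6].O=[C:9]=[O:7]`.

As drawn, from left to right, this step is a retro-hetero-Diels-Alder loss of carbon dioxide from a 3,6-dihydro-2-pyranone to a diene.

What does the reactant hold? It is a six-membered ring of five carbons and one oxygen, running C1, C8, C5, C6, C9, O7 and back to C1. C1 is a stereocentre that carries a methyl group and a hydrogen and is bound to the ring oxygen O7. C8 bears one hydrogen and is double-bonded to C5. C5 carries a phenoxy group, attached through its oxygen. C6 is a methylene group linking C5 to C9. C9 is the carbonyl carbon, bound to O7 and to an oxygen outside the ring.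

Which atoms leave the ring? C9 and O7 go, and the carbonyl oxygen on C9 goes with them. With C6-C9 and C1-O7 broken, these three atoms make up a separate molecule, and O7-C9 rises to a double bond.

What becomes of the four ring carbons that remain? C1, C8, C5 and C6 stay linked as an open chain. C5-C8 drops to a single bond, while C6-C5 and C8-C1 each rise to a double bond.

What is new in the products? The chain is now the diene `[CH2:6]=[C:5](/[CH:8]=[CH:1]\C)Oc1ccccc1`, with a terminal methylene at C6, the phenoxy group still on C5, and the methyl group on C1 cis to C5 across the new double bond. Beside it stands carbon dioxide, `O=C=O`.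

Both barriers are electronic energies in the gas phase, counted from the reactant at its lowest located minimum, on geometries from B3LYP-D3(BJ)/def2-SVP. The barrier of this step: 35.5 kcal/mol at B3LYP-D3(BJ)/def2-SVP; 33.6 kcal/mol at B3LYP-D3(BJ)/def2-TZVP; the move, -1.9 kcal/mol. The 476 steps of its class computed alike show -2.9 kcal/mol in the median for that change, eight of ten between -3.5 kcal/mol and -2.3 kcal/mol: this step lies over the upper end of that span. The barrier at B3LYP-D3(BJ)/def2-SVP with the class's median added came within 0.6 kcal/mol of the barrier at B3LYP-D3(BJ)/def2-TZVP in eight of ten or more of these steps: allow for as much on a next step of the class. Held against this step: the sum, 32.6 kcal/mol, lies 1.0 kcal/mol from the barrier at B3LYP-D3(BJ)/def2-TZVP, 33.6 kcal/mol: outside the allowance.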